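Notes to self on this step: `COC(OC)[C:9]1=[CH:6][CH2:3][C:7](=O)[O:2][CH2:5]1>>COC(OC)[C:9]([CH:6]=[CH2:3])=[CH2:5].O=[C:7]=[O:2]`.

The forecaster's first thought on seeing these structures: breaking two strong sigma bonds at once should be costly.

Reading the drawing for myself now. The ring of the reactant has six members. C7 carries the carbonyl oxygen and links C3 to O2, and C5 links O2 to C9. C9 bears the dimethoxymethyl group and is double-bonded to C6. Across the step, C3-C7 and C5-O2 break, so the ring opens into two molecules. C3-C6 and C9-C5 rise to double bonds, C6-C9 drops to a single bond, and O2-C7 rises to a double bond. That leaves carbon dioxide and a diene running C5, C9, C6, C3.

As drawn, from left to right, this step is a retro-hetero-Diels-Alder loss of carbon dioxide from a 3,6-dihydro-2-pyranone to a diene.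

Now the rest of the forecast, in order. The forecaster judged the dimethoxymethyl group to be a saturated acetal of small influence on the barrier. The forecaster reasoned that the stable linear carbon dioxide and the conjugated diene would supply the driving force. It argued that a cycloreversion of this sort would demand considerable heat. The forecaster concluded with one figure for the barrier from that balance of cost and drive.

The forecaster reasoned that the lone pairs on O2 would assist the cleavage of C5-O2. The developing carbonyl character at C7 should assist it too. The forecaster expected C5-O2 to be the longer of the two at the transition state, with C3-C7 lagging slightly. Both bonds should be stretched beyond their equilibrium values. The fragments should still be clearly bound, and the diene should not yet be planar. The forecaster concluded that the transition state should be central.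

Now the calculation, energy first. Barriers are counted from the reactant at its lowest located minimum; unless something else is named they are given in electronic energy, in the gas phase, at PBE0-D3(BJ)/def2-SVP//B3LYP-D3(BJ)/def2-SVP. For the whole step the calculation has a reaction energy in electronic energy between the separate, relaxed molecules of the two sides at PBE0-D3(BJ)/def2-SVP//B3LYP-D3(BJ)/def2-SVP in the gas phase that comes to 12.3 kcal/mol. The climb comes out as a barrier of 44.5 kcal/mol in electronic energy above the reactant at its lowest located minimum at PBE0-D3(BJ)/def2-SVP//B3LYP-D3(BJ)/def2-SVP in the gas phase. The blind forecast of 38.0 kcal/mol for the barrier in electronic energy above the reactant at its lowest located minimum at PBE0-D3(BJ)/def2-SVP//B3LYP-D3(BJ)/def2-SVP in the gas phase was 6.5 kcal/mol too low.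

On to the geometry. The path opens with C3-C7 at 1.52 Å at the reactant end of the path, and the optimised saddle point has C3-C7 at 1.77 Å at the transition state. On this carbon-carbon bond, the forecast of 2.10 Å for C3-C7 was 0.33 Å too long. The other breaking bond starts from C5-O2 at 1.43 Å at the reactant end of the path, and the same saddle point has C5-O2 at 2.18 Å at the transition state. The forecast of 2.20 Å for C5-O2 was 0.02 Å too long, which counts as a hit.

Next, the electrons. By bond order is meant the Wiberg bond order in the IAO basis, by charge the IAO charge, at B3LYP-D3(BJ)/def2-SVP. Going round the four atoms of the two breaking bonds, O2 carries a charge of -0.33 e on O2 at the reactant end of the path and then a charge of -0.43 e on O2 at the transition state. C5 has a charge of -0.05 e on C5 at the reactant end of the path and then a charge of -0.09 e on C5 at the transition state. C7 has a charge of 0.52 e on C7 at the reactant end of the path and then a charge of 0.53 e on C7 at the transition state. C3 has a charge of -0.32 e on C3 at the reactant end of the path and then a charge of -0.31 e on C3 at the transition state.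

The two bonds on their way out show a C3-C7 bond order of 0.61 and a C5-O2 bond order of 0.29. The bonds headed for double-bond status stand at a C3-C6 bond order of 1.31, a C9-C5 bond order of 1.47 and an O2-C7 bond order of 1.51. The remaining bond stands at a C6-C9 bond order of 1.40.

How far has each breaking bond come? C3-C7 has made 36% of its change in bond order, and C5-O2 has made 69% of its change in bond order. At the transition state, C5-O2 is further along than C3-C7. As for the layout of the reaction, the path has a single stage. On average the two breaking bonds stand at 53% of their change in bond order at the transition state. The blind forecast that the transition state would be central holds: the transition state is central. This step's reaction energy is better taken from ωB97M-V/def2-TZVP, which on the same geometries gives +4.3 kcal/mol.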